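`C[C:3](C)(/[CH:1]=[CH:6]/c1cccc(C(F)(F)F)c1)[O:5][C:2]#[N:7]`

Two bonds are at stake here, N7-C6 and O5-C3, and you can find both in the drawing: `C[C:3](C)(/[CH:1]=[CH:6]/c1cccc(C(F)(F)F)c1)[O:5][C:2]#[N:7]>>C[C:3](C)=[CH:1][C@H:6](c1cccc(C(F)(F)F)c1)[N:7]=[C:2]=[O:5]`. Read from left to right, N7-C6 forms and O5-C3 breaks. How are these atoms joined on the left? O5 sits on C3, which carries two methyl groups and C1, and O5 also bears the cyano group, C2 triple-bonded to N7. C1 is double-bonded to C6, and C6 carries the aryl ring with its trifluoromethyl group. And on the right? N7 stands on C6, and C2 sits between N7 and O5. So C3-C1 rises to a double bond, C1-C6 drops to a single bond, C2-N7 drops to a double bond, and C2-O5 rises to a double bond. The step drawn here, read from left to right, is a [3,3]-sigmatropic rearrangement of an allylic cyanate or thiocyanate to an isocyanate or isothiocyanate. At the saddle point the reacting atoms form a ring of six atoms.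

The saddle point and the minima on both sides were optimised at B3LYP-D3(BJ)/def2-SVP in the gas phase. Every other level you meet here is a single point on those geometries. So how high is the barrier, what does each other level do to it, and what becomes of the reaction energy? Unless something else is named, an energy here is an electronic energy at B3LYP-D3(BJ)/def2-SVP in the gas phase and a barrier is counted from the reactant at its lowest located minimum.

Take the shifts in turn. What does a change of basis set alone do? Set against B3LYP-D3(BJ)/def2-SVP, B3LYP-D3(BJ)/6-31G(d)//B3LYP-D3(BJ)/def2-SVP moves the barrier, counted from the reactant at its lowest located minimum, by 0.7 kcal/mol: the two values count as about the same; both barriers are in electronic energy in the gas phase. Now change the functional and the basis set at once, which leaves three levels to visit. Set against B3LYP-D3(BJ)/def2-SVP, M06-2X/6-311+G(d,p)//B3LYP-D3(BJ)/def2-SVP raises the barrier, counted from the reactant at its lowest located minimum, by 8.1 kcal/mol; both barriers are in electronic energy in the gas phase. Next in the row, set against B3LYP-D3(BJ)/def2-SVP, ωB97M-V/def2-TZVP//B3LYP-D3(BJ)/def2-SVP raises the barrier, counted from the reactant at its lowest located minimum, by 6.0 kcal/mol; both barriers are in electronic energy in the gas phase. And for the remaining level, set against B3LYP-D3(BJ)/def2-SVP, ωB97X-D/def2-TZVP//B3LYP-D3(BJ)/def2-SVP raises the barrier, counted from the reactant at its lowest located minimum, by 5.2 kcal/mol; both barriers are in electronic energy in the gas phase.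

Now the barriers themselves, in the same order of levels. With the saddle point and the minima on both sides kept as optimised at B3LYP-D3(BJ)/def2-SVP, the barrier in electronic energy above the reactant at its lowest located minimum in the gas phase comes to 9.4 kcal/mol at B3LYP-D3(BJ)/def2-SVP, 8.7 kcal/mol at B3LYP-D3(BJ)/6-31G(d), 17.5 kcal/mol at M06-2X/6-311+G(d,p), 15.4 kcal/mol at ωB97M-V/def2-TZVP and 14.6 kcal/mol at ωB97X-D/def2-TZVP.

What about the far end of the path, where you arrive at the product? Starting from the geometry's own level, the step has a -24.9 kcal/mol reaction energy at B3LYP-D3(BJ)/def2-SVP in the gas phase, in electronic energy, between the reactant and the product, each at its lowest located minimum. The change of basis set alone gives a -22.0 kcal/mol reaction energy at B3LYP-D3(BJ)/6-31G(d)//B3LYP-D3(BJ)/def2-SVP in the gas phase, in electronic energy, between the reactant and the product, each at its lowest located minimum. Then comes a -19.8 kcal/mol reaction energy at M06-2X/6-311+G(d,p)//B3LYP-D3(BJ)/def2-SVP in the gas phase, in electronic energy, between the reactant and the product, each at its lowest located minimum. Next you have a -21.3 kcal/mol reaction energy at ωB97M-V/def2-TZVP//B3LYP-D3(BJ)/def2-SVP in the gas phase, in electronic energy, between the reactant and the product, each at its lowest located minimum. The row closes with a -24.4 kcal/mol reaction energy at ωB97X-D/def2-TZVP//B3LYP-D3(BJ)/def2-SVP in the gas phase, in electronic energy, between the reactant and the product, each at its lowest located minimum.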